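A: Start with the drawn structure, `COC(=O)c1ccc([C:7]2=[CH:8][C@@H:2]3O[C@H:4]2[CH:9]=[CH:5]3)cc1`. C7 carries the aryl ring with its para ester group, and C7 is double-bonded to C8, which bears hydrogen and nothing else. C5 and C9 share the other double bond, and both of them bear hydrogen alone. C2 and C4 are the bridgeheads, joined through the ring oxygen; C2 is bonded to C8 and C5, and C4 to C7 and C9.

B: Which bonds can go?

A: Two pairs, and each pair splits the bicycle into a furan ring and an alkyne. On path 2, C2-C8 and C4-C7 break: `COC(=O)c1ccc([C:7]2=[CH:8][C@@H:2]3O[C@H:4]2[CH:9]=[CH:5]3)cc1>>COC(=O)c1ccc([C:7]#[CH:8])cc1.o1[cH:2][cH:5][cH:9][cH:4]1`. C7 and C8 leave as the alkyne that carries the aryl ring, and C2, C5, C9 and C4 stay with the oxygen as plain furan. On path 1, C2-C5 and C4-C9 break: `COC(=O)c1ccc([C:7]2=[CH:8][C@@H:2]3O[C@H:4]2[CH:9]=[CH:5]3)cc1>>COC(=O)c1ccc(-[c:7]2[cH:8][cH:2]o[cH:4]2)cc1.[CH:5]#[CH:9]`. C5 and C9 leave as the bare two-carbon alkyne, and C7 stays inside the furan with the aryl ring on it.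

B: So the oxygen stays on C2 and C4 either way, and the ester group stands apart from all the changing bonds. From the structures alone, what should separate the two?

A: The forecaster reasoned that the aryl ring on C7 would decide the matter. The forecaster thought that a stretching bond ending at C7 would develop partial unpaired or ionic character, and that the ring with its ester group would spread this over the arene on path 2. The forecaster judged that C5 and C9 on path 1 would be plain vinylic carbons with nothing to help them. Read in reverse, it argued that the aryl alkyne would be the better partner for furan than the bare alkyne, and that this saddle would be the more stabilized one. The forecaster expected that path 2 would have the lower barrier. Unless something else is named, an energy here is an electronic energy at ωB97M-V/def2-TZVP on geometries from B3LYP-D3(BJ)/def2-SVP in the gas phase, and a barrier is counted from the reactant at its lowest located minimum. On the two barriers: the blind forecast that path 2 would have the lower barrier does not hold: the barrier in electronic energy above the reactant at its lowest located minimum at ωB97M-V/def2-TZVP//B3LYP-D3(BJ)/def2-SVP in the gas phase on path 2, 41.9 kcal/mol, and that on path 1, 41.6 kcal/mol, are about the same.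

B: What do the two transition states look like? Take path 2.

A: By bond order is meant the Wiberg bond order in the IAO basis, at B3LYP-D3(BJ)/def2-SVP. C2-C8 has covered 45% of the way to its product bond order at the transition state of path 2, and C4-C7 has covered 73% of the way to its product bond order. At the transition state of path 2, C2-C8 is less advanced than C4-C7. The two breaking bonds have made 59% of their change in bond order on average at the transition state of path 2.

B: And path 1, with the bare alkyne leaving?

A: Here C2-C5 has covered 63% of the way to its product bond order at the transition state of path 1, and C4-C9 has covered 56% of the way to its product bond order. The two breaking bonds have made 60% of their change in bond order on average.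

B: Put the two barriers side by side. Which path has the lower one?

A: Side by side, the barrier in electronic energy above the reactant at its lowest located minimum at ωB97M-V/def2-TZVP//B3LYP-D3(BJ)/def2-SVP in the gas phase of path 1 and that of path 2 lie 0.3 kcal/mol apart, which counts as about the same. Path 1 and path 2 lie too close to name a winner.

B: Where do the two saddle points differ, then? Start with the overall progress of the breaking bonds.

A: For that progress, the mean share of their change in bond order that the two breaking bonds have made at the transition state of path 2, 59%, and that at the transition state of path 1, 60%, are about the same. The synchronicity at the transition state of path 2, 0.76, is smaller than that at the transition state of path 1, 0.94. As for the position along the path, the transition state is central in both paths.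

B: What about the product side, furan with the aryl alkyne against the aryl furan with the bare alkyne?

A: For those two pairs of molecules, the reaction energy in electronic energy between the separate, relaxed molecules of the two sides at ωB97M-V/def2-TZVP//B3LYP-D3(BJ)/def2-SVP in the gas phase on path 1, 16.4 kcal/mol, is higher than that on path 2, 14.4 kcal/mol.

B: And the barriers on the geometry level itself?

A: There, the barrier in electronic energy above the reactant at its lowest located minimum at B3LYP-D3(BJ)/def2-SVP in the gas phase on path 2, 34.6 kcal/mol, is lower than that on path 1, 36.9 kcal/mol.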